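Student: How high is the barrier when the acetyl group of `CC(=O)C(C)(C)C=O` moves from carbon to oxygen, and what does the transition state look like?

Tutor: Let us begin where a forecaster began who saw only the drawn structures. The forecaster thought at once of an acyl migration in which nothing is added and nothing leaves. Read the labelled reaction, `C[C:6](=O)[C:9](C)(C)[CH:8]=[O:2]>>C[C:6](=O)[O:2][CH:8]=[C:9](C)C`, and you can follow the bookkeeping yourself. The acetyl carbon C6 is joined to the quaternary carbon C9, which also carries two methyl groups and the aldehyde carbon C8. In the product `C[C:6](=O)[O:2][CH:8]=[C:9](C)C` the acetyl carbon sits on the former aldehyde oxygen. C6-O2 forms and C6-C9 breaks. C9-C8 rises to a double bond, and C8-O2 drops to a single bond. The four reacting atoms C6, C9, C8 and O2 make up a ring of four atoms at the transition state.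

From that ring the forecaster reasoned toward the barrier. It reasoned that so small a ring would cost energy. The forecaster argued that the migrating atom is a carbonyl carbon with an empty orbital that could accept a lone pair of O2, while the electrons of the breaking bond would pass into the developing double bond. The forecaster also assumed that the two methyl groups on C9 would already weaken the bond to the acetyl carbon. Its guessed barrier should therefore reflect a costly ring made cheaper by these two helps.

For the geometry, the forecaster pictured the breaking bond stretched beyond a normal single bond and the forming bond still long. The forecaster judged that both bonds would be partly made at the saddle point, and it concluded that the transition state would be central.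

Now to the calculation, starting with the geometry. A word on the path as a whole: the path has a single stage. The saddle point on it has a single imaginary frequency of 610i cm-1. Take the new bond to oxygen. The optimised structure shows C6-O2 at 1.79 Å at the transition state, to be set beside C6-O2 at 1.37 Å at the product end of the path. On this distance, the blind forecast of 1.90 Å for C6-O2 at the transition state was 0.11 Å too long, which counts as a hit. Then the bond that the acetyl carbon gives up. It starts with C6-C9 at 1.55 Å at the reactant end of the path, and the saddle point has C6-C9 at 2.12 Å at the transition state. The forecast of 2.10 Å for C6-C9 was 0.02 Å too short, which counts as a hit.

Lengths are one way to ask how far the bonds have come, and bond orders are another. A convention is needed here: bond orders are Wiberg bond orders in the IAO basis and charges are IAO charges, at B3LYP-D3(BJ)/def2-SVP. The saddle point carries a bond order of 0.47 for C6-O2 at the transition state and a bond order of 0.36 for C6-C9. The two bonds that only change their order show a bond order of 1.32 for C9-C8 and a bond order of 1.42 for C8-O2. Counted as progress, C6-O2 stands at 45% of its change in bond order, and C6-C9 stands at 62% of its change in bond order. Over the pair, on average the two forming and breaking bonds stand at 54% of their change in bond order. As to where the saddle point lies along the path, the blind forecast that the transition state would be central holds: the saddle point is central.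

The charges tell how the migrating carbon and its two partners respond. The calculation finds C6 with a charge of 0.39 e at the reactant end of the path and C6 with a charge of 0.45 e at the transition state. The carbon it leaves is C9 with a charge of -0.05 e at the reactant end of the path and C9 with a charge of -0.11 e at the transition state. The oxygen that receives it is O2 with a charge of -0.37 e at the reactant end of the path and O2 with a charge of -0.39 e at the transition state.

That leaves your question about the height. For the energies, the level is ωB97M-V/def2-TZVP//B3LYP-D3(BJ)/def2-SVP in the gas phase and the energies are given in electronic energy, unless something else is named; a barrier is counted from the minimum at the reactant end of the path. The two ends of the path are separated by a reaction energy of 1.2 kcal/mol in electronic energy between the minima at the two ends of the path at ωB97M-V/def2-TZVP//B3LYP-D3(BJ)/def2-SVP in the gas phase. The climb to the four-membered ring comes out as a barrier of 52.5 kcal/mol in electronic energy above the minimum at the reactant end of the path at ωB97M-V/def2-TZVP//B3LYP-D3(BJ)/def2-SVP in the gas phase. Against this number, the blind forecast of 38.0 kcal/mol for the barrier in electronic energy above the minimum at the reactant end of the path at ωB97M-V/def2-TZVP//B3LYP-D3(BJ)/def2-SVP in the gas phase was 14.5 kcal/mol too low.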